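The ring of atoms in which the bonds change is read off the reaction `CC(=O)[C:2]#[N+:7][O-:8].O=C/[CH:5]=[CH:6]/c1ccco1>>CC(=O)[C:2]1=[N:7][O:8][C@@H:6](c2ccco2)[C@@H:5]1C=O`. Five atoms make it up at the saddle point: C2, N7 and O8 of the nitrile oxide `CC(=O)[C:2]#[N+:7][O-:8]`, and C5 and C6 of the alkene `O=C/[CH:5]=[CH:6]/c1ccco1`. In the nitrile oxide, C2 carries an acetyl group and is triple-bonded to N7, and N7 is singly bonded to O8. As drawn, N7 bears a formal positive charge and O8 a formal negative one. In the alkene, C5 and C6 share the double bond; C5 carries a formyl group and C6 carries a furan ring.

The two ends of the carbon-nitrogen-oxygen chain are C2 and O8, and each of them has to bind one carbon of the double bond. The product as drawn shows which: C2 binds C5, and O8 binds C6. The acetyl-bearing carbon thus ends up next to the formyl-bearing carbon, and the carbon with the furan ring ends up on oxygen. The product is an isoxazoline, a five-membered ring running C2, N7, O8, C6, C5, with one double bond in the ring, between C2 and N7. The formal charges of the nitrile oxide are gone from it. C5 and C6 each keep one hydrogen and are drawn as stereocentres. The acetyl group, the formyl group and the furan ring stand outside the new ring and keep their own bonds as drawn.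

Energies are electronic, at B3LYP-D3(BJ)/def2-SVP; the barrier is counted from the complex of the two partners; each number in a solvent rests on single points at the gas-phase geometries and is set against the gas phase; 0.5 kcal/mol or less counts as about the same. For this step the calculation finds a barrier of 14.0 kcal/mol in the gas phase. Acetonitrile lowers the barrier by 0.1 kcal/mol in the conductor-like model and lowers it by 0.1 kcal/mol in SMD: both count as about the same as in the gas phase. Toluene leaves the barrier unchanged to the tenth of a kcal/mol in the conductor-like model and raises it by 0.5 kcal/mol in SMD: both count as about the same as in the gas phase. Acetonitrile and toluene leave the barrier about where the other does, 0.1 kcal/mol apart, both in the conductor-like model. The charges are IAO charges. The labelled atoms are C2, N7 and O8 of the nitrile oxide and C5 and C6 of the alkene; at them C2-C5 and O8-C6 form, C2-N7 drops to a double bond and C5-C6 drops to a single bond. Signs aside, the labelled atoms bear 0.20 e less charge at the transition state than at the reactant end of the path. In every 100 steps computed alike whose labelled atoms bear over 0.10 e less charge, signs aside, at the transition state, acetonitrile in the conductor-like model lowers the barrier in 30, raises it in 35 and leaves it about the same in 35: this step belongs to the 35 with about the same barrier; in SMD acetonitrile leaves this step's barrier about the same.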